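Two new bonds have to be made in `CC(C)(C)[C:9]#[N+:4][N-:2]C.[CH:8]#[CH:1]>>CC(C)(C)[c:9]1[n:4][n:2](C)[cH:1][cH:8]1`: C9-C8 and N2-C1. No bond breaks as drawn, yet C9-N4 and C8-C1 are triple bonds on the left of the arrow and ring bonds on the right.

Take the left-hand partner atom by atom. C9 carries the tert-butyl group and is triple-bonded to N4. N4 bears the formal plus charge and is singly bonded to N2. N2 bears the formal minus charge and carries the methyl group. So the working end of this molecule is a chain of three heavy atoms, C9, N4 and N2, with a group on each end of the chain.

The other partner is acetylene: two carbons, C8 and C1, with one hydrogen on each. Its two ends are alike as drawn, so there is no question of which way round it adds, and one product is drawn.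

Now join the ends. C9 bonds to C8, and N2 bonds to C1. Walk round the product: C9, N4, N2, C1, C8 and back to C9. That makes a five-membered ring, a pyrazole, with three carbons and two neighbouring nitrogens.

Count the neighbours of each atom. C9 starts with the tert-butyl group and N4, and ends with those two and C8. N2 starts with the methyl group and N4, and ends with those two and C1. C8 and C1 each keep their hydrogen and each other, and each picks up one new neighbour. N4 has C9 and N2 on both sides of the arrow, and it takes on no new partner. The formal charges of the left-hand partner are gone in the product as drawn. Every atom of the two partners ends up in the one product, and nothing is left over.

How high is the climb from the two partners to that ring?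

Each number in a solvent rests on single points at the gas-phase geometries, in electronic energy at B3LYP-D3(BJ)/def2-SVP, and is set against the gas phase; the barrier is counted from the complex of the two partners; up to 0.5 kcal/mol counts as about the same. The calculation finds a barrier of 10.2 kcal/mol in the gas phase. The conductor-like model lowers the barrier by 0.8 kcal/mol in acetonitrile and lowers it by 0.5 kcal/mol in toluene: the second counts as about the same as in the gas phase. SMD lowers the barrier by 1.3 kcal/mol in acetonitrile and lowers it by 0.6 kcal/mol in toluene. For each solvent the two continuum models, the conductor-like one and SMD, give barriers within 0.5 kcal/mol of each other. The charges are IAO charges. The labelled atoms are C9, N4 and N2 of the one partner and C8 and C1 of acetylene; C9-C8 and N2-C1 form, and C9-N4 and C8-C1 go from triple bonds as drawn to ring bonds. The labelled atoms bear 0.17 e less charge, whatever its sign, at the transition state than at the reactant end of the path. Take the 7,221 steps computed alike whose labelled atoms bear over 0.10 e less charge, signs aside, at the transition state: in every 100 of them acetonitrile in the conductor-like model lowers the barrier in 31, leaves it about the same in 37 and raises it in 32; this step is among the 31 with the lower barrier; in SMD acetonitrile lowers this step's barrier.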